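Groups first, in `C[Si](C)(C)[C@:2]12[CH:7]=[CH:11][C@H:3]([O:6][C:10]1=O)[CH:9]=[C:5]2C(F)F>>C[Si](C)(C)[c:2]1[cH:7][cH:11][cH:3][cH:9][c:5]1C(F)F.O=[C:10]=[O:6]`: C2 carries the trimethylsilyl group, and its three carbon neighbours are C7, C5 and the carbonyl carbon C10. Right next to it, C5 carries the difluoromethyl group and is double-bonded to C9. On the other side of C2, C7 is double-bonded to C11. C3 carries one hydrogen and the oxygen O6, and its carbon neighbours are C11 and C9. C10 is joined to O6 by a single bond and bears its own carbonyl oxygen. The atoms C2, C7, C11, C3, C9 and C5 make up a closed carbon ring, and the ester link through C10 and O6 spans that ring from C2 to C3. In this step C2-C10 breaks and C3-O6 breaks, the ester link leaves as carbon dioxide, and O6-C10 rises to a double bond in that small molecule. What is new in the other product is a benzene ring on those same ring carbons, where C2 bears the silyl group as its one substituent and C3 bears a hydrogen.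

For this reaction's class there is a card (a summary in numbers, counted over reactions of one class), made from 30 reactions that we computed ourselves; as drawn, each is a retro-Diels-Alder loss of carbon dioxide from the bicyclic adduct of a 2-pyrone and an alkyne; they all start from the adduct of a 2-pyrone with one group at position 3, and a terminal alkyne; in all they have 16 to 22 non-hydrogen atoms. The level is ωB97M-V/def2-TZVP//B3LYP-D3(BJ)/def2-SVP in the gas phase, the energies are electronic, and a barrier counts from the minimum at the reactant end of the path. The card's barriers: median 18.9 kcal/mol; eight in ten from 17.3 kcal/mol to 20.0 kcal/mol. Tried on its own members, each left out in turn, the median of the others misses the calculated barrier by 0.7 kcal/mol on the mean; 97% of these estimates lie within two kcal/mol. For this reaction the estimate, the median of the other members, is 18.9 kcal/mol. Calculated, this reaction's barrier is 18.6 kcal/mol. Among the card's barriers this one lies inside the span that holds eight of ten. The estimate came out 0.3 kcal/mol too high, a miss smaller than the card's mean error of 0.7 kcal/mol. At the saddle point, C2-C10 measures 1.76 Å to 1.84 Å in eight of ten of the card's reactions, 1.79 Å by the card's estimate and 1.76 Å in the calculation; C3-O6 measures 1.86 Å to 1.92 Å in eight of ten of the card's reactions, 1.90 Å by the card's estimate and 1.91 Å in the calculation.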